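`C[Si](C)(C)/[CH:5]=[CH:7]/[CH2:3][B:6](Cl)Cl>>C[Si](C)(C)[C@H:5]([CH:7]=[CH2:3])[B:6](Cl)Cl`

`N#C/[CH:5]=[CH:7]/[CH2:3][B:6](Cl)Cl>>N#C[C@H:5]([CH:7]=[CH2:3])[B:6](Cl)Cl`

The two reactions shown share their class: either one, taken from left to right as drawn, is a 1,3-borotropic shift of an allylboron compound.

The trimethylsilyl member and the cyano member have one frame in common: the carbons C3, C7 and C5 in a chain, and the boron atom B6 carrying two chlorine atoms. On the left-hand side of each reaction, B6 is bonded to C3, a methylene carbon, and the double bond lies between C7 and C5. On the right-hand side, B6 is bonded to C5, which carries one hydrogen and is a stereocentre as drawn, while C7 and C3 make up a vinyl group that ends in a methylene carbon. B6-C5 forms and B6-C3 breaks; C3-C7 rises to a double bond, and C7-C5 drops to a single bond. The one group that is changed stands on C5: a trimethylsilyl group, attached through silicon, in the trimethylsilyl member, and a cyano group, attached through its carbon, in the cyano member. On the left-hand side this group sits on C5, an atom whose bonds change, at the chain end opposite B6. On the right-hand side it sits on C5 again, where it shares that carbon with B6 and the vinyl group.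

The same structures, those optimised in the gas phase, are used in both media; only the medium changes; the reaction energies stay electronic and at B3LYP-D3(BJ)/def2-SVP; which member has the lower, that is the more negative, reaction energy is said only for differences above 1.0 kcal/mol; one definition serves both members: right-hand side less left-hand side, taken between the reactant and the product, each at its lowest located minimum.

In the gas phase the reaction energy of the trimethylsilyl member is -5.6 kcal/mol and that of the cyano member 5.6 kcal/mol: a difference of 11.2 kcal/mol, and the trimethylsilyl member lies lower.

For the reaction energy in a conductor-like polarizable continuum model of acetonitrile the calculation returns -5.9 kcal/mol for the trimethylsilyl member and 6.8 kcal/mol for the cyano member, so that the trimethylsilyl member lies 12.7 kcal/mol lower.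

The difference, the cyano member's reaction energy less the trimethylsilyl member's, is itself a reaction energy: that of a formal exchange, the cyano member's reaction run forwards and the trimethylsilyl member's run backwards.

The trimethylsilyl member's reaction energy shifts by -0.3 kcal/mol between the gas phase and the conductor-like model of acetonitrile; the cyano member's shifts by +1.2 kcal/mol; that takes the difference from +11.2 kcal/mol to +12.7 kcal/mol: a change of 1.5 kcal/mol.

For 88 pairs from 89 reactions of the class, signs aside, the median is 0.3 kcal/mol for a reaction energy's shift and 0.4 kcal/mol for a difference's change, and 0.7 kcal/mol bounds the change in eight pairs out of ten; 69 pairs can be ranked in the gas phase, and in the conductor-like model of acetonitrile the ranking is unchanged in 68, reversed in none and lost, as too close, in 1; this pair is part of that count.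

On a further pair from this class, carry the difference in the gas phase over unchanged; eight times out of ten the difference in the conductor-like model of acetonitrile lies within 0.7 kcal/mol of that; the lower member stays the lower in 68 of 69 pairs that can be ranked; in this class one reaction energy alone shifts no more than a difference changes: 0.3 kcal/mol against 0.4 kcal/mol in the median; agreement between the two settings is counted; the accuracy of the continuum model is a separate matter.

The rule, applied to this pair, misses by 1.5 kcal/mol, outside the 0.7 kcal/mol allowed; the trimethylsilyl member stays the lower member, in the gas phase and in the conductor-like model of acetonitrile.

How often such an estimate holds was counted on some computed cases of the class; for further cases it may hold less often.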